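`COC(OC)/[C:2](=[N:9]\C)[O:8][c:3]1ccccc1`

Two bonds are at stake in this step, C3-N9 and C3-O8, and the drawing gives both ends of it: `COC(OC)/[C:2](=[N:9]\C)[O:8][c:3]1ccccc1>>COC(OC)[C:2]([N:9](C)[c:3]1ccccc1)=[O:8]`. As drawn, from left to right, this step is a Chapman rearrangement. The reactant is an imidate. Its central carbon, C2, is double-bonded to N9 and single-bonded to O8, and its third substituent is a dimethoxymethyl group: a carbon that bears one hydrogen and two methoxy groups. N9 carries one methyl group. O8 links C2 to C3, and C3 is a carbon of a six-membered benzene ring with no other substituent. O8 and N9 are both bonded to C2, and C3 passes from O8 to N9 across that carbon. The new bond C3-N9 forms between the ring carbon and the nitrogen. C3-O8 breaks. O8-C2 rises to a double bond, and C2-N9 drops to a single bond. The product is a tertiary amide: O8 is its carbonyl oxygen, bonded to C2 alone, and N9 is bonded to three carbons, namely C2, C3 and the methyl carbon. Barriers are told in electronic energy, at B3LYP-D3(BJ)/def2-SVP; nothing was optimised in a solvent model: the gas-phase geometries are kept, and the energy in such a model is computed on them as they are; every barrier is taken from the reactant at its lowest located minimum. For this step a barrier of 41.1 kcal/mol in the gas phase stands beside one of 39.6 kcal/mol in a conductor-like polarizable continuum model of acetonitrile; the shift with the change of medium is -1.5 kcal/mol. In the class as counted, 151 steps, the same change of medium shifts the barrier by -2.1 kcal/mol in the median, and by -3.5 kcal/mol to -1.1 kcal/mol in eight of ten; this step, itself counted, lies within that span. With a further step of the class in view, the barrier in the gas phase less 2.1 kcal/mol serves as the estimate of the one in the conductor-like model of acetonitrile; the margin on that is 1.4 kcal/mol (so far does the span reach from its median); the margin takes up the spread of the shift: how near a continuum model comes to a real solvent is another matter; with 1.4 kcal/mol of margin on 2.1 kcal/mol, eight cases of ten share the sign of the shift, while its size runs from -3.5 kcal/mol to -1.1 kcal/mol. Worked through for this step, 41.1 kcal/mol less 2.1 kcal/mol equals 39.0 kcal/mol, beside 39.6 kcal/mol computed in the conductor-like model of acetonitrile; the two lie 0.6 kcal/mol apart, inside the margin; with nothing taken off the gap would be 1.5 kcal/mol.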